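Passing from the two molecules of `c1ccc(CC[C:3]#[CH:6])cc1.C[S:2][OH:1]>>C[S@:2]([C:3](CCc1ccccc1)=[CH2:6])=[O:1]` to the product takes two new bonds, C6-H1 and C3-S2, and the loss of one, O1-H1. H1 moves from O1 to C6, the terminal carbon of the alkyne. S2 keeps its methyl group and O1, and it gains C3, the alkyne carbon that carries the chain with the phenyl ring. C6-C3 is drawn triple on the left and double on the right, and O1-S2 goes from single to double.

The step drawn here, read from left to right, is a syn addition of a sulfenic acid to an alkyne over five centres, giving the vinyl sulfoxide.

How high is the saddle point between these two ends? And does one saddle point come with one number, or with several, according to the kind of energy that is quoted? What follows is electronic energy at ωB97M-V/def2-TZVP on geometries from B3LYP-D3(BJ)/def2-SVP in the gas phase wherever nothing else is named, with each barrier counted from the separated molecules. Reaching the saddle point costs a 12.5 kcal/mol barrier above the separated molecules, in electronic energy at ωB97M-V/def2-TZVP//B3LYP-D3(BJ)/def2-SVP in the gas phase.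

The first correction to that figure comes from the vibrations. Where does the barrier stand once this term is in? The step now has a 10.9 kcal/mol barrier above the separated molecules, in electronic energy with zero-point energy at ωB97M-V/def2-TZVP//B3LYP-D3(BJ)/def2-SVP in the gas phase.

The enthalpy of activation is the heat taken up at constant pressure in passing from the separated molecules to the saddle point. What is its value for this step? The calculation arrives at a 10.2 kcal/mol barrier above the separated molecules, in enthalpy at ωB97M-V/def2-TZVP//B3LYP-D3(BJ)/def2-SVP in the gas phase.

Free energy is the next kind, and it comes with choices of its own. What does it give with every vibration treated as harmonic? The saddle point stands behind a 23.3 kcal/mol barrier above the separated molecules, in free energy (harmonic, 1 atm) at ωB97M-V/def2-TZVP//B3LYP-D3(BJ)/def2-SVP in the gas phase.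

The low modes can be handled differently. How high is the step under that treatment? Here the alkyne and the sulfenic acid face a 24.1 kcal/mol barrier above the separated molecules, in free energy (low modes after Grimme, 1 atm) at ωB97M-V/def2-TZVP//B3LYP-D3(BJ)/def2-SVP in the gas phase.

The standard state is the last thing to change. What do the two treatments of the vibrations give when a concentration replaces the pressure? The harmonic route gives a 21.4 kcal/mol barrier above the separated molecules, in free energy (harmonic, 1 M) at ωB97M-V/def2-TZVP//B3LYP-D3(BJ)/def2-SVP in the gas phase. The route through the low modes gives a 22.2 kcal/mol barrier above the separated molecules, in free energy (low modes after Grimme, 1 M) at ωB97M-V/def2-TZVP//B3LYP-D3(BJ)/def2-SVP in the gas phase.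

Where does the step lead, once the saddle point is passed and the vinyl sulfoxide is reached?

The step has a reaction energy between the minima at the two ends of the path, in electronic energy at ωB97M-V/def2-TZVP//B3LYP-D3(BJ)/def2-SVP in the gas phase that comes to -23.4 kcal/mol.

It also has a reaction energy between the minima at the two ends of the path, in electronic energy at B3LYP-D3(BJ)/def2-SVP in the gas phase that comes to -15.8 kcal/mol.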